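In `O=[C:1]=[CH:4]Br.C1CCC(C[CH:7]=[O:9])C1>>O=[C:1]1[C@@H:4](Br)[C@@H:7](CC2CCCC2)[O:9]1`, two bonds have to be made, C4-C7 and C1-O9, and none is broken outright. C4-C1 drops to a single bond and C7-O9 drops to a single bond, and all four changes belong to the same step. Start with the partner on the left, bromoketene. Its carbon C1 is doubly bonded to an outer oxygen and to C4, and C4 holds one hydrogen and the bromine. The partner on the right is an aldehyde. Its carbon C7 holds one hydrogen, is doubly bonded to O9, and is joined through a methylene group to a cyclopentane ring. Now read the atoms across the arrow. C4 and C7 end up joined, and this new carbon-carbon bond links the two partners. C1-O9 is the new bond that closes the ring. C1 keeps its outer oxygen as a carbonyl group and holds single bonds to C4 and O9. C7 keeps its hydrogen and the methylene group and holds single bonds to C4 and O9 as well. The product `O=[C:1]1[O:9][C@H:7](CC2CCCC2)[C@@H:4]1Br` carries a four-membered ring of three carbons and one oxygen, a lactone. The cyclopentane ring stays outside that new ring, on a one-carbon side chain. C4 and C7 are both drawn as stereocentres in the product, with the bromine on one and the side chain on the other. How high is the barrier for this step?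

No structure was relaxed in a solvent: each number there rests on single points at the gas-phase geometries and is set against the gas phase; energies are electronic, at B3LYP-D3(BJ)/def2-SVP, the barrier counted from the complex of the two partners; 0.5 kcal/mol or less counts as about the same. The calculation finds a barrier of 20.8 kcal/mol in the gas phase for this step. For acetonitrile, the conductor-like model lowers the barrier by 1.5 kcal/mol; SMD lowers it by 2.4 kcal/mol. The bromine stays on C4 from reactant to product. For toluene, the conductor-like model lowers the barrier by 0.7 kcal/mol; SMD lowers it by 1.2 kcal/mol. Acetonitrile leaves the barrier 0.8 kcal/mol below where toluene leaves it, both in the conductor-like model. The outer oxygen on C1 is drawn with a double bond on both sides of the arrow. Charges are IAO charges. The labelled atoms are C1 and C4 of the ketene and C7 and O9 of the aldehyde, where C4-C7 and C1-O9 form and C4-C1 and C7-O9 each drop to a single bond. The labelled atoms bear about as much charge, whatever its sign, at the transition state as at the reactant end of the path. In every 100 steps computed alike whose labelled atoms bear about as much charge, signs aside, at the transition state, acetonitrile in the conductor-like model lowers the barrier in 48, raises it in 17 and leaves it about the same in 35: this step belongs to the 48 with the lower barrier; in SMD acetonitrile lowers this step's barrier.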